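Student: How close can somebody come to the transition state of this cycloaddition with nothing but the drawn structures?

Let us begin with what the forecaster had in hand. It saw the two reactants and the product, the list of bonds that change, and the method that the answer was to refer to. It saw no energy, no distance and no bond order. The reaction itself is `N#C[C:2]#[N+:9][O-:8].CC(=O)/[CH:4]=[CH:1]/Cl>>CC(=O)[C@H:4]1[O:8][N:9]=[C:2](C#N)[C@@H:1]1Cl`, and partner A is `N#C[C:2]#[N+:9][O-:8]`, which bears C2, O8 and N9, and partner B is `CC(=O)/[CH:4]=[CH:1]/Cl`, which bears C1 and C4.

Read the drawing with me. In partner A the atoms C2, N9 and O8 stand in a row, with a cyano group on C2 and a formal negative charge on O8. In partner B the atoms C1 and C4 are joined by a double bond; C1 carries the chlorine and C4 carries the acetyl group. C2-C1 forms and O8-C4 forms, and these two new bonds close the ring of the product, in which C1, C2, N9, O8 and C4 are the members.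

Now the reasoning from the structures. The forecaster reasoned that the cyano group pulls electrons from one partner and that the ketone pulls electrons from the other. It thought that such a pair would be no strongly polarised match, so it expected a barrier of middling height. The forecaster assumed that cycloadditions of this family should start from their complex with no great climb in enthalpy. For the geometry, the forecaster mistook C2 for the nucleophilic end of its molecule, which in a nitrile oxide is the oxygen, and judged C1 to be the electrophilic end of the double bond. It therefore expected the carbon-carbon contact to be the shorter of the two at the saddle point and the carbon-oxygen contact the longer. Both distances should, in the forecaster's view, stand well beyond ordinary bond lengths. The forecaster concluded that the two molecules would be only slightly distorted, and that the transition state of a heat-releasing ring closure should come early.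

We turn to the geometry that the calculation delivers. The reacting atoms form a ring of five atoms, with the acetyl carbonyl group s-cis to the reacting double bond, and along the path the bonds change in one stage. The optimised saddle point has C2-C1 measuring 2.14 Å at the transition state. On this distance, the forecast of 2.15 Å for C2-C1 came out 0.01 Å too long, which counts as a hit. For reference, the finished ring shows C2-C1 measuring 1.51 Å at the product end of the path. The other contact comes out as O8-C4 measuring 2.35 Å at the transition state. The forecast of 2.40 Å for O8-C4 came out 0.05 Å too long, which counts as a hit. At the end of the path stands O8-C4 measuring 1.44 Å at the product end of the path.

Distances are one way to look at a saddle point; the electrons are another. A word on definitions: charges are IAO charges and bond orders are Wiberg bond orders in the IAO basis, at B3LYP-D3(BJ)/def2-SVP. By this count C2-C1 has covered 33% of the way to its product bond order at the transition state, and O8-C4 has covered 22% of the way to its product bond order. Over both bonds, the two forming bonds have made 27% of their change in bond order on average. As to where the saddle point lies on the path, the blind forecast that the transition state would be early holds: the saddle point is early.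

What does it cost to bring the two molecules into this shape? Here energies enter, and their convention must be fixed: unless something else is named, an energy here is an enthalpy at ωB97X-D/def2-TZVP on geometries from B3LYP-D3(BJ)/def2-SVP in the gas phase, and a barrier is counted from the complex of the two partners. The bookkeeping of the fragments is this: the 20.6 kcal/mol of electronic energy to distort partner A, the 5.1 kcal/mol of electronic energy to distort partner B and the electronic interaction energy of -15.9 kcal/mol between them add up to the barrier of 9.8 kcal/mol in electronic energy above the separated molecules at B3LYP-D3(BJ)/def2-SVP in the gas phase. Between the two fragments, the electronic distortion energy of partner B at B3LYP-D3(BJ)/def2-SVP in the gas phase, 5.1 kcal/mol, is smaller than that of partner A, 20.6 kcal/mol.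

The ring closure ends with a reaction energy of -36.9 kcal/mol in enthalpy between the minima at the two ends of the path at ωB97X-D/def2-TZVP//B3LYP-D3(BJ)/def2-SVP in the gas phase. That leaves the quantity you asked about most of all, the height of the climb from the complex. The computed path has a barrier in enthalpy above the complex of the two partners at ωB97X-D/def2-TZVP//B3LYP-D3(BJ)/def2-SVP in the gas phase that comes to 18.9 kcal/mol. Against that value, the blind forecast of 12.0 kcal/mol for the barrier in enthalpy above the complex of the two partners at ωB97X-D/def2-TZVP//B3LYP-D3(BJ)/def2-SVP in the gas phase came out 6.9 kcal/mol too low.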